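`C/[N+:5]([O-:8])=[CH:2]/C1CC1.c1cc([C:9]#[CH:7])co1`

Does the group on C2 reach the barrier of this ring closure, and does it reach the two new bonds alike?

Two molecules meet in each member. One is the same in both, a furan ring that carries a terminal alkyne; the other has a methyl group on N5, O8 on N5, and a double bond from N5 to C2. The cyclopropyl member runs `C/[N+:5]([O-:8])=[CH:2]/C1CC1.c1cc([C:9]#[CH:7])co1>>C[N:5]1[O:8][CH:7]=[C:9](c2ccoc2)[C@@H:2]1C1CC1`, the 2-fluorophenyl member `C/[N+:5]([O-:8])=[CH:2]/c1ccccc1F.c1cc([C:9]#[CH:7])co1>>C[N:5]1[O:8][CH:7]=[C:9](c2ccoc2)[C@@H:2]1c1ccccc1F`.

Read from the drawings, C2 binds C9 and O8 binds C7: two bonds form, and C2, N5, O8, C7 and C9 close a ring of five atoms. C2-N5 drops to a single bond, and C9-C7 stands as a double bond in the product. C9 keeps the furan ring, and C2 keeps the varied group.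

The change sits directly on a reacting atom: C2 gains a bond in this step. O8 and C7 each stand two bonds from C2 in the new ring. What does the change do to the barrier? How far has C2-C9 come at each transition state? How far has O8-C7 come? Where does the step end?

The barrier comes up for answer at once. Unless the sentence names something else, read every energy as electronic energy at ωB97M-V/def2-TZVP on geometries from B3LYP-D3(BJ)/def2-SVP in the gas phase and every barrier as measured from the separated molecules. In the calculation, from the cyclopropyl member to the 2-fluorophenyl member the barrier in electronic energy above the separated molecules at ωB97M-V/def2-TZVP//B3LYP-D3(BJ)/def2-SVP in the gas phase goes up by 2.1 kcal/mol, from 14.0 kcal/mol to 16.1 kcal/mol.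

Next, the two transition states, each with a ring of five reacting atoms. Bond orders are Wiberg bond orders in the IAO basis, at B3LYP-D3(BJ)/def2-SVP. As for their place on the path, the transition state is early in both members. How far has C2-C9 come, the new bond on the changed atom? The two members are about the same in the mean share of their change in bond order that the two forming bonds have made and the share of its change in bond order that C2-C9 has made, all at the transition state.

And O8-C7, the bond across the ring from C2? In the optimised structures, the share of its change in bond order that O8-C7 has made at the transition state of the cyclopropyl member, 32%, is smaller than that at the transition state of the 2-fluorophenyl member, 38%. Within the cyclopropyl member the two forming bonds can be set beside each other: O8-C7 and C2-C9 are about equally far along at the transition state of the cyclopropyl member.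

How evenly do the two bonds change in each member? Here the synchronicity at the transition state of the 2-fluorophenyl member, 0.88, is smaller than that at the transition state of the cyclopropyl member, 0.98.

Where does the step end? Both members close to a ring with the furan ring on C9 and the varied group on C2. Computed for the whole step, the reaction energy in electronic energy between the separate, relaxed molecules of the two sides at ωB97M-V/def2-TZVP//B3LYP-D3(BJ)/def2-SVP in the gas phase for the cyclopropyl member, -49.8 kcal/mol, is lower than that for the 2-fluorophenyl member, -47.3 kcal/mol.

One more question: how high are the barriers on the level used for the geometries? In the calculation, the barrier in electronic energy above the separated molecules at B3LYP-D3(BJ)/def2-SVP in the gas phase for the cyclopropyl member, 9.5 kcal/mol, is lower than that for the 2-fluorophenyl member, 11.7 kcal/mol.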